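`F[B-:6](F)([CH2:7][CH:1]=[CH2:2])[N+:4](Cc1ccccc1Cl)=[CH2:3]`

Six atoms make up the ring in which the bonds change: B6, C7, C1, C2, C3 and N4. They belong to the reaction `F[B-:6](F)([CH2:7][CH:1]=[CH2:2])[N+:4](Cc1ccccc1Cl)=[CH2:3]>>F[B:6](F)[N:4](Cc1ccccc1Cl)[CH2:3][CH2:2][CH:1]=[CH2:7]`. As drawn, from left to right, this step is a transfer of the allyl group from boron to the imine carbon within the adduct of an allylborane with an imine, over a ring of six, giving an aminoborane. On the left, B6 carries two fluorines, the allyl chain through C7, and N4. N4 carries the chlorobenzyl group and a double bond to C3, and the formal charges stand as minus on B6 and plus on N4. On the right, both charges are gone. C2-C3 forms and C7-B6 breaks, so the allyl chain changes its point of attachment from boron to carbon. C1-C7 rises to a double bond, C2-C1 drops to a single bond, and N4-C3 drops to a single bond. At the saddle point, the six atoms lie roughly as in the chair form of cyclohexane, not as in its boat form.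

How high does that saddle point lie above the reactant? How far does the answer move when the kind of energy changes, and how far when the level of theory changes on the same geometries?

Here the level is ωB97M-V/def2-TZVP//B3LYP-D3(BJ)/def2-SVP in the gas phase, energies are told in electronic energy and a barrier is measured from the reactant at its lowest located minimum, save where something else is named. The starting number is the bare electronic energy: the step has a barrier that comes to 8.1 kcal/mol above the reactant at its lowest located minimum, in electronic energy at ωB97M-V/def2-TZVP//B3LYP-D3(BJ)/def2-SVP in the gas phase. Zero-point energy is the vibrational energy that a molecule keeps even in the lowest state of each of its vibrations. With that term, the step has a barrier that comes to 8.4 kcal/mol above the reactant at its lowest located minimum, in electronic energy with zero-point energy at ωB97M-V/def2-TZVP//B3LYP-D3(BJ)/def2-SVP in the gas phase. The next entry is a barrier that comes to 7.6 kcal/mol above the reactant at its lowest located minimum, in enthalpy at ωB97M-V/def2-TZVP//B3LYP-D3(BJ)/def2-SVP in the gas phase. The calculation then places the saddle point at a barrier that comes to 9.4 kcal/mol above the reactant at its lowest located minimum, in free energy (harmonic, 1 atm) at ωB97M-V/def2-TZVP//B3LYP-D3(BJ)/def2-SVP in the gas phase. The treatment of low modes gives a barrier that comes to 9.2 kcal/mol above the reactant at its lowest located minimum, in free energy (low modes after Grimme, 1 atm) at ωB97M-V/def2-TZVP//B3LYP-D3(BJ)/def2-SVP in the gas phase. The standard state comes next, and the harmonic treatment has a barrier that comes to 9.4 kcal/mol above the reactant at its lowest located minimum, in free energy (harmonic, 1 M) at ωB97M-V/def2-TZVP//B3LYP-D3(BJ)/def2-SVP in the gas phase. The low-mode treatment has a barrier that comes to 9.2 kcal/mol above the reactant at its lowest located minimum, in free energy (low modes after Grimme, 1 M) at ωB97M-V/def2-TZVP//B3LYP-D3(BJ)/def2-SVP in the gas phase. Another view of the same correction comes from the level of the geometry, where going from electronic energy to free energy (harmonic, 1 atm) at B3LYP-D3(BJ)/def2-SVP in the gas phase raises the barrier, counted from the reactant at its lowest located minimum, by 1.3 kcal/mol.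

Now the geometries stay fixed while the level changes. With the saddle point and the minima on both sides kept as optimised at B3LYP-D3(BJ)/def2-SVP, the barrier in electronic energy above the reactant at its lowest located minimum in the gas phase comes to 5.3 kcal/mol at B3LYP-D3(BJ)/def2-SVP, 6.5 kcal/mol at B3LYP-D3(BJ)/def2-TZVP, 7.3 kcal/mol at M06-2X/def2-TZVP, 7.6 kcal/mol at ωB97X-D/def2-TZVP and 8.1 kcal/mol at ωB97M-V/def2-TZVP. Taken one by one, with B3LYP-D3(BJ)/def2-SVP as the reference, B3LYP-D3(BJ)/def2-TZVP//B3LYP-D3(BJ)/def2-SVP gives a barrier, counted from the reactant at its lowest located minimum, that is 1.2 kcal/mol higher, in electronic energy in the gas phase. Likewise, with B3LYP-D3(BJ)/def2-SVP as the reference, M06-2X/def2-TZVP//B3LYP-D3(BJ)/def2-SVP gives a barrier, counted from the reactant at its lowest located minimum, that is 2.0 kcal/mol higher, in electronic energy in the gas phase. In the same comparison, with B3LYP-D3(BJ)/def2-SVP as the reference, ωB97X-D/def2-TZVP//B3LYP-D3(BJ)/def2-SVP gives a barrier, counted from the reactant at its lowest located minimum, that is 2.3 kcal/mol higher, in electronic energy in the gas phase.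

Where does the step lead? Boron in the product keeps both fluorines and N4, and N4 carries C3, from which the chain runs through C2 to the terminal alkene of C1 and C7. The step has a reaction energy of -24.0 kcal/mol between the minima at the two ends of the path, in electronic energy at B3LYP-D3(BJ)/def2-SVP in the gas phase. It also has a reaction energy of -25.8 kcal/mol between the minima at the two ends of the path, in electronic energy at ωB97M-V/def2-TZVP//B3LYP-D3(BJ)/def2-SVP in the gas phase.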